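`Fc1ccc([C:2]#[N+:3][CH2-:1])cc1.C[N:4]=[CH2:8]`

Which bonds have to be made and which broken, with C1, C2, N3, N4 and C8 as the reacting atoms, in `Fc1ccc([C:2]#[N+:3][CH2-:1])cc1.C[N:4]=[CH2:8]>>C[N:4]1[CH2:1][N:3]=[C:2](c2ccc(F)cc2)[CH2:8]1`?

The step drawn here, read from left to right, is a 1,3-dipolar cycloaddition of a nitrile ylide to an imine.

What stands on each side? The left side holds two molecules. The nitrile ylide `[CH2-:1][N+:3]#[C:2]c1ccc(F)cc1` carries a formal plus charge on N3 and a formal minus charge on C1, and its triple bond ends at C2. The imine `[CH2:8]=[N:4]C` carries one double bond, C8-N4. The right side holds one molecule, `CN1CN=C(c2ccc(F)cc2)C1`, with a five-membered ring and no formal charge.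

Which bonds are new on the product side? C2-C8 forms, a carbon-carbon bond between the two molecules. C1-N4 forms as well, and it ties the methylene end of the ylide to the imine nitrogen.

Which bonds are gone? The drawing has no bond that breaks. C8-N4 drops to a single bond. The triple bond of the ylide is a double bond in the product, and the formal charges on N3 and C1 are gone.

What sits at the reacting atoms? C2 bears the para-fluorophenyl group, and N4 bears the methyl group. C1 and C8 are methylene carbons, each with two hydrogens.

Each reaction energy is the difference between the separate, relaxed molecules of the two sides: what the product side has, less what the reactant side has; in this class two molecules become one; a single level serves throughout, B3LYP-D3(BJ)/def2-SVP in the gas phase, for geometries and harmonic frequencies too; 298.15 K, every species an ideal gas at 1 atm.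

A correction of +19.1 kcal/mol leads from this step's reaction energy of -64.6 kcal/mol in electronic energy to -45.5 kcal/mol in free energy.

Two molecules end as one, so free motion has turned into vibration: the entropy term alone comes to +14.9 kcal/mol; beside the entropy term stands +4.2 kcal/mol of zero-point energy and thermal enthalpy.

For the 22,021 computed steps of whatever class in which two molecules become one, the largest with 28 non-hydrogen atoms, the corrections have their median at +18.1 kcal/mol; +16.1 kcal/mol to +19.7 kcal/mol holds four in five; a step of an unknown class can go by this: add 18.1 kcal/mol to its electronic reaction energy, give or take 2.0 kcal/mol. That count is mostly of cycloadditions, though, and a whole class of any kind can lie outside its margin, often at about 15 kcal/mol.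

Narrowed to this class (45 counted steps) the median correction is +19.3 kcal/mol and four in five fall between +18.7 kcal/mol and +20.1 kcal/mol; this step's own correction lies inside that range.

To estimate the reaction energy in free energy of a further step of this class, add 19.3 kcal/mol to its electronic reaction energy and allow 0.8 kcal/mol (how far that range reaches from its median); both margins are on the correction between the two kinds of energy, neither on the level's own error.

On this step the coarser rule gives -46.5 kcal/mol against -45.5 kcal/mol computed: 1.0 kcal/mol apart, inside the coarser rule's margin of 2.0 kcal/mol.

With the class known, -64.6 kcal/mol plus 19.3 kcal/mol comes to -45.3 kcal/mol, which leaves 0.2 kcal/mol to the computed -45.5 kcal/mol, inside the class's margin of 0.8 kcal/mol; of the two the class's rule lands nearer.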